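Let us put the two molecules on the board and read what sits where. The first partner is `[CH3:7][CH2:9][OH:2]`: a hydroxyl oxygen O2 on the methylene carbon C9, and next to C9 the methyl carbon C7, one of whose hydrogens is H7. The second partner is `N[CH:3]=[O:4]`: a carbonyl carbon C3 that carries an amino group, one hydrogen and the doubly bonded oxygen O4. The products are `[CH2:7]=[CH2:9]` and `N[CH:3]([OH:4])[OH:2]`. So the bookkeeping is plain. O2-C3 forms and H7-O4 forms. C7-H7 breaks and C9-O2 breaks. C3-O4 drops to a single bond, and C9-C7 rises to a double bond. The reacting atoms H7, C7, C9, O2, C3 and O4 make a ring of six atoms in the transition state.

What would one expect from these structures alone? The forecaster reasoned that the amino group on C3 makes the carbonyl carbon a reluctant target for an incoming oxygen. It reasoned that the hydroxyl oxygen is a weak nucleophile and that H7, on a plain methyl carbon, has no acidity to offer. The forecaster argued that two strong single bonds must be given up, so the barrier should be very high. On the sequence, the forecaster thought that attack of oxygen on the carbonyl carbon would be the leading motion. It reasoned that the new bond would give O2 oxonium character, and that this would then weaken the link of O2 to C9. The forecaster judged that the products lie above the reactants, so the transition state should look like them and come late. It expected no oxonium intermediate to persist, so the path should run in one stage.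

Now we walk along the path. Two conventions before we start: the level is B3LYP-D3(BJ)/def2-SVP in the gas phase and the energies are given in electronic energy, unless something else is named; a barrier is counted from the complex of the two partners. Also, by bond order is meant the Wiberg bond order in the IAO basis.

We begin near the reactant end and look at how the two new contacts of the ring stand against the two old bonds of the alcohol: 2% into the stretch of the path in which the bonds change, the electronic energy at B3LYP-D3(BJ)/def2-SVP in the gas phase stands at 18.6 kcal/mol above the complex of the two partners; O2-C3 is 2.29 Å long (bond order 0.07), H7-O4 is 1.85 Å long (0.05), C7-H7 is 1.10 Å long (0.90), C9-O2 is 1.43 Å long (0.96).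

Where on the path does the top come? In the calculation the transition state comes at 61% of the stretch of the path in which the bonds change. On the position: the blind forecast that the transition state would be late does not hold: judged by how far the bond changes have come, the transition state is central.

Next we look beyond the top, at where H7 now sits between its carbon and its oxygen, and at what holds O2 on either side: 74% into the stretch of the path in which the bonds change, the electronic energy at B3LYP-D3(BJ)/def2-SVP in the gas phase stands at 61.2 kcal/mol above the complex of the two partners; O2-C3 is 1.67 Å long (bond order 0.67), H7-O4 is 1.02 Å long (0.69), C7-H7 is 1.68 Å long (0.15), C9-O2 is 1.99 Å long (0.24).

Do the two new bonds go their own ways? The calculation says that along the path O2-C3 and H7-O4 change together. On the sequence of attack and departure at O2: the blind forecast that O2-C3 would change before C9-O2 along the path stays open: the calculation does not settle it. On the shape of the path: the forecast that the path would run in one stage holds: the path has a single stage.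

How high is the top of the path? The calculation gives a 69.5 kcal/mol barrier in electronic energy above the complex of the two partners at B3LYP-D3(BJ)/def2-SVP in the gas phase. On the same geometries it gives a 71.2 kcal/mol barrier in electronic energy above the complex of the two partners at ωB97M-V/def2-TZVP//B3LYP-D3(BJ)/def2-SVP in the gas phase. On the height: the blind forecast of 58.0 kcal/mol for the barrier in electronic energy above the complex of the two partners at B3LYP-D3(BJ)/def2-SVP in the gas phase came out 11.5 kcal/mol too low.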